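`C/[C:5](O)=[C:7](N)/[CH:4]=[CH:3]\N`

Which bonds have to be made and broken between C5, C3, C4 and C7 in `C/[C:5](O)=[C:7](N)/[CH:4]=[CH:3]\N>>C[C@:5]1(O)[C@H:3](N)[CH:4]=[C:7]1N`? This step is classed by the bonds that change in it: a carbon-carbon bond forms, a carbon-carbon single bond becomes a double bond and two carbon-carbon double bonds become single bonds; the other members are steps that start from one molecule, taken from a public data set and computed anew, that share this pattern. The sorting looks at the changing bonds and at which of them share an atom, at nothing beyond in the molecule; the members hold up to 10 non-hydrogen atoms.

What do you have on the left? A diene: C5-C7 and C4-C3 are double bonds, linked by the single bond C7-C4, and both double bonds are drawn with their geometry fixed. What sits at the reacting atoms? C5 carries a methyl group and a hydroxyl group, C7 an amino group, C4 a hydrogen, and C3 a hydrogen and an amino group. Where does the new bond go? It joins the two ends of the diene: C5-C3 forms. C5-C7 drops to a single bond, C7-C4 rises to a double bond, and C4-C3 drops to a single bond. Does any bond break outright? None does. What is new in the product? A ring of four carbons, a cyclobutene. C5 is now a saturated ring carbon and a stereocentre as drawn, bearing the methyl and hydroxyl groups, and C3 is another, bearing the amino group and a hydrogen. C7 and C4 are the alkene carbons of the ring, C7 with its amino group and C4 with its hydrogen.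

Geometries from B3LYP-D3(BJ)/def2-SVP; on them electronic energies in the gas phase, barriers from the minimum at the reactant end of the path. This step's barrier reads 57.9 kcal/mol at B3LYP/def2-SVP and 56.9 kcal/mol at B3LYP-D3(BJ)/def2-SVP, a move by -1.0 kcal/mol. For that change the class's median is -0.5 kcal/mol over 388 steps computed alike; eight of ten lie between -1.2 kcal/mol and +0.1 kcal/mol; this step lies inside that span. In the median the class hardly moves, by -0.5 kcal/mol: what matters is the allowance; take the barrier at B3LYP/def2-SVP of a next step computed alike and add the median of its class; the barrier at B3LYP-D3(BJ)/def2-SVP should lie within 0.7 kcal/mol of that: the sum lay that near in eight of ten or more of the steps counted. With nothing added this step's barrier at B3LYP/def2-SVP lies 1.0 kcal/mol from the one at B3LYP-D3(BJ)/def2-SVP; the class's median brings it to 57.4 kcal/mol, which is 0.5 kcal/mol off: within the allowance. This step belongs to the 388 steps counted.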